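Question: the ether `Fc1ccc(/[CH:8]=[CH:1]/[CH2:9][O:3][CH:2]=[CH2:7])cc1` can rearrange through a six-membered ring of reacting atoms in two shapes, boat and chair; which shape has which barrier, and what sets the two transition states apart?

Begin with the groups around the reacting atoms. O3 links a vinyl group, C2 and C7, to a methylene carbon, C9. C9 is joined to C1, and C1 is doubly bonded to C8 in the trans arrangement. C8 carries the para-fluorophenyl ring, with the fluorine at the end of the ring remote from C8. C7 is an unsubstituted methylene end.

The bond changes are common to both paths. C7-C8 forms and O3-C9 breaks. C2-O3 rises to a double bond, which gives the aldehyde, and C9-C1 rises to a double bond, which gives the terminal vinyl group of the product. C7-C2 drops to a single bond, and C1-C8 drops to a single bond. C8 becomes a stereocentre. As drawn, the boat path leads to `C=C[C@@H](CC=O)c1ccc(F)cc1` and the chair path to `C=C[C@H](CC=O)c1ccc(F)cc1`, the two mirror-image forms of one aldehyde. The hand drawn is arbitrary: the ether is achiral, so each path gives both forms equally.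

From the structures alone the forecaster reasoned that the two halves of the boat ring would be eclipsed and that this would carry a torsional penalty. It reasoned that the aryl group on C8 would lie away from the forming ring in the chair and would be pushed toward the vinyl fragment in the boat. The fluorine was thought to have only a remote influence, equal in both shapes. The forecaster expected that the chair path would have the lower barrier, by the eclipsing penalty plus a small extra cost from the aryl group.

Now follow each path to its saddle point. The optimised boat structure has C7-C8 at 2.47 Å and O3-C9 at 2.06 Å at the boat transition state. The chair structure has C7-C8 at 2.39 Å and O3-C9 at 2.00 Å at the chair transition state. For what comes next on how far the bonds have changed, the bond orders are of Wiberg's kind, in the IAO basis, at B3LYP-D3(BJ)/def2-SVP. In the boat ring, on average the two forming and breaking bonds stand at 47% of their change in bond order at the boat transition state, and at the boat transition state, O3-C9 is further along than C7-C8. In the chair ring, on average the two forming and breaking bonds stand at 45% of their change in bond order at the chair transition state, and at the chair transition state, O3-C9 is further along than C7-C8. On the position along the path, the transition state is central in both paths.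

The heights are next, and a convention comes with them: what follows is electronic energy at ωB97M-V/def2-TZVP on geometries from B3LYP-D3(BJ)/def2-SVP in the gas phase wherever nothing else is named, with each barrier counted from the reactant at its lowest located minimum. On the order of the two barriers, the blind forecast that the chair path would have the lower barrier holds: the barrier in electronic energy above the reactant at its lowest located minimum at ωB97M-V/def2-TZVP//B3LYP-D3(BJ)/def2-SVP in the gas phase on the chair path, 33.4 kcal/mol, is lower than that on the boat path, 37.7 kcal/mol. In the calculation, the barrier in electronic energy above the reactant at its lowest located minimum at ωB97M-V/def2-TZVP//B3LYP-D3(BJ)/def2-SVP in the gas phase of the chair path lies 4.3 kcal/mol below that of the boat path. The blind forecast of 6.0 kcal/mol for the gap by which the chair path would lie below the other, both barriers taken in electronic energy above the reactant at its lowest located minimum at ωB97M-V/def2-TZVP//B3LYP-D3(BJ)/def2-SVP in the gas phase, came out 1.7 kcal/mol too large, which counts as a hit. The answer to the question asked is that the chair path is favoured over the boat path, of the paths computed. At the level of the geometries themselves, the barrier in electronic energy above the reactant at its lowest located minimum at B3LYP-D3(BJ)/def2-SVP in the gas phase on the chair path, 28.2 kcal/mol, is lower than that on the boat path, 31.2 kcal/mol.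

The drawn products are mirror images of each other, and the reaction energy in electronic energy between the separate, relaxed molecules of the two sides at ωB97M-V/def2-TZVP//B3LYP-D3(BJ)/def2-SVP in the gas phase on the boat path, -14.4 kcal/mol, and that on the chair path, -14.4 kcal/mol, are about the same.

What then sets the two transition states apart? One question at a time. For the breaking bond, O3-C9 at the chair transition state, 2.00 Å, is shorter than that bond at the boat transition state, 2.06 Å. For the evenness with which the bonds change, the synchronicity at the chair transition state, 0.66, is larger than that at the boat transition state, 0.58. For the mean progress, the mean share of their change in bond order that the two forming and breaking bonds have made at the boat transition state, 47%, and that at the chair transition state, 45%, are about the same. And the length of the forming bond at the transition state?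

In this pair the lower barrier in electronic energy above the reactant at its lowest located minimum at ωB97M-V/def2-TZVP//B3LYP-D3(BJ)/def2-SVP in the gas phase goes with the shorter C7-C8 distance at the transition state.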